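`CC(C)(C)[S-:8].Fc1ccc([CH2:7][Br:4])cc1`

Note to self: work through this one from the drawing. One partner is small and carries its charge on sulfur: S8 holds the negative charge, and its only bond runs to the central carbon of a tert-butyl group. The other partner has C7, a methylene carbon with two hydrogens, and C7 holds Br4 on one side and a benzene ring on the other. That ring has six carbons, and a fluorine stands para to the ring carbon that holds the methylene group. The reaction as drawn: `CC(C)(C)[S-:8].Fc1ccc([CH2:7][Br:4])cc1>>CC(C)(C)[S:8][CH2:7]c1ccc(F)cc1.[Br-:4]`. As drawn, from left to right, this step is a bimolecular nucleophilic substitution of an alkyl halide by an anion.

Reading across the arrow, S8-C7 forms and C7-Br4 breaks. Those are the two changes in bonds; the tert-butyl group, the two hydrogens on C7, the ring and its fluorine stand the same on both sides. The formal negative charge sits on S8 on the left and on Br4 on the right. S8 has two bonds on the right, one to the tert-butyl group and one to C7. C7 has four bonds on both sides, with a sulfur neighbour on the right in place of the bromine on the left.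

For these notes, the level is B3LYP-D3(BJ)/ma-def2-SVP (with p functions on hydrogen) in a conductor-like polarizable continuum model of acetonitrile and the energies are given in electronic energy, unless something else is named; a barrier is counted from the complex of the two partners; the geometries were optimised in that medium too. Also, by bond order is meant the Wiberg bond order in the IAO basis, by charge the IAO charge. The quantities to carry along the path are the lengths of S8-C7 and C7-Br4, their bond orders and the energy.

On the path, the atoms to watch are S8, C7 and Br4, and 1% into the stretch of the path in which the bonds change, the electronic energy at B3LYP-D3(BJ)/ma-def2-SVP (with p functions on hydrogen) in a conductor-like polarizable continuum model of acetonitrile stands at 3.1 kcal/mol above the complex of the two partners; S8-C7 is 3.24 Å long (bond order 0.05), C7-Br4 is 2.05 Å long (0.85).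

Where does the transition state lie? The transition state lies at 33% of the stretch of the path in which the bonds change. For S8-C7 and C7-Br4 at that place on the path, 33% into the stretch of the path in which the bonds change, the electronic energy at B3LYP-D3(BJ)/ma-def2-SVP (with p functions on hydrogen) in a conductor-like polarizable continuum model of acetonitrile stands at 5.0 kcal/mol above the complex of the two partners; S8-C7 is 2.91 Å long (bond order 0.22), C7-Br4 is 2.32 Å long (0.58). The point at 33% of that stretch is not the path's end: its energy stands 41.7 kcal/mol above the minimum at the product end of the path. The calculation gives a -36.7 kcal/mol reaction energy in electronic energy between the minima at the two ends of the path at B3LYP-D3(BJ)/ma-def2-SVP (with p functions on hydrogen) in a conductor-like polarizable continuum model of acetonitrile.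

How high does the transition state stand above the complex of the two partners? The climb comes out as a barrier of 5.0 kcal/mol in electronic energy above the complex of the two partners at B3LYP-D3(BJ)/ma-def2-SVP (with p functions on hydrogen) in a conductor-like polarizable continuum model of acetonitrile. Beside it stands a barrier of 10.2 kcal/mol in electronic energy above the complex of the two partners at ωB97M-V/def2-TZVP//B3LYP-D3(BJ)/ma-def2-SVP (with p functions on hydrogen) in a conductor-like polarizable continuum model of acetonitrile.

The path runs in one stage. How far have S8-C7 and C7-Br4 changed at the transition state, taken as a pair? The two forming and breaking bonds have made 29% of their change in bond order at the transition state, on average: by that measure (under 40% early, over 60% late) it is early; where it lies on the way, in per cent of the stretch, is another measure.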